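A: Take the bonds in `O1C([C:9](=[CH2:3])[C@H]2[C@H](C[C@@H](C)C(CCC(C)=O)=C[C@@H]21)OC(=O)CC)=O.C1CC[CH:5]CC1>>[C@@H]1(C(CCC(C)=O)=C[C@H]2[C@@H]([C:9](C(=O)O2)[CH2:3][CH:5]2CCCCC2)[C@H](C1)OC(=O)CC)C`. C3-C5 forms, joining the methylene carbon C3 to the ring carbon C5 of the cyclohexyl radical, and C3-C9 turns into a single bond.

B: Does anything break outright?

A: Nothing is drawn as breaking.

B: What sits on the reacting atoms?

A: C3 carries two hydrogens and is bonded to C9. C9 is bonded to a carbonyl carbon and to a ring-junction carbon, and it bears the unpaired electron in the product as drawn. C5 carries one hydrogen between two ring methylene groups. The ring holding that carbonyl group has five members and is fused to a seven-membered ring. The substrate also has a second alkene, inside the seven-membered ring, and a ketone side chain; both stand unchanged in the product.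

B: What class of step is this?

A: The step is an attack of a carbon radical at the methylene end of an alkene that bears a carbonyl group.

B: How close do C3 and C5 come at the transition state, and how much has C3-C9 stretched there?

A: The computation returns C3-C5 at 2.38 Å in the transition structure beside C3-C9 measuring 1.34 Å at the transition state.

B: What values frame that second distance?

A: The computed structures show C3-C9 of length 1.32 Å in the path's first minimum and a C3-C9 distance of 1.48 Å at the path's end. The new bond has a C3-C5 distance of 1.54 Å at the product end of the path.

B: What is the barrier?

A: For the energies, the zero is the two partners' complex, with gas-phase free energy (low modes after Grimme, 1 atm and 298 K). The energies and structures rest on OrbMol v2, which is a neural network potential. This step has a barrier that comes to 5.6 kcal/mol. The barrier is counted from a single arrangement and conformer of the partners, and a lower one may exist.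

B: And where does the step finish?

A: The calculation yields a reaction energy of -26.5 kcal/mol between the path's two minima. The potential stands in for ωB97M-V with def2-TZVPD.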